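`N#C[C:7]1(C#N)[CH2:1][N:9]1c1ccc(C=O)cc1`

Look first at what sits on the ring. You have a three-membered ring of C7, C1 and N9. C7 carries two cyano groups, C1 is a bare methylene, and N9 carries a benzene ring with a formyl group para to the nitrogen. Here is the step as drawn: `N#C[C:7]1(C#N)[CH2:1][N:9]1c1ccc(C=O)cc1>>N#C[C-:7](C#N)[N+:9](c1ccc(C=O)cc1)=[CH2:1]`. The step drawn here, read from left to right, is a ring opening of an aziridine to an azomethine ylide. What changes? C7-C1 breaks and N9-C1 rises to a double bond, so the right-hand side shows a positive charge on N9 and a negative charge on C7.

What would you predict from that alone? The forecaster reasoned that the two cyano groups on C7 would accept the developing negative charge. It reasoned that the methylene at C1 would offer no extra help at the other end. The forecaster concluded that the barrier should lie below that of a plain ring. And the product? The forecaster expected the open form to lie above the closed ring. It reasoned that opening the small ring would not fully repay the lost carbon-carbon bond. It argued that the separated charges would find no solvent to stabilise them.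

How high is the climb, then? One convention comes first: what follows is electronic energy at ωB97M-V/def2-TZVP on geometries from B3LYP-D3(BJ)/def2-SVP in the gas phase wherever nothing else is named, with each barrier counted from the reactant at its lowest located minimum. For this saddle point the calculation gives a 33.1 kcal/mol barrier in electronic energy above the reactant at its lowest located minimum at ωB97M-V/def2-TZVP//B3LYP-D3(BJ)/def2-SVP in the gas phase. The blind forecast of 26.0 kcal/mol for the barrier in electronic energy above the reactant at its lowest located minimum at ωB97M-V/def2-TZVP//B3LYP-D3(BJ)/def2-SVP in the gas phase lies 7.1 kcal/mol under the calculated value.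

From where do you count? The minimum at the reactant end of the path is a starting point of its own, and from there the step shows a 33.1 kcal/mol barrier in electronic energy above the minimum at the reactant end of the path at ωB97M-V/def2-TZVP//B3LYP-D3(BJ)/def2-SVP in the gas phase.

What do other levels give for the same saddle point? With the saddle point and the minima on both sides kept as optimised at B3LYP-D3(BJ)/def2-SVP, the barrier in electronic energy above the reactant at its lowest located minimum in the gas phase comes to 24.8 kcal/mol at B3LYP-D3(BJ)/def2-SVP, 26.0 kcal/mol at B3LYP/6-31G(d), 33.8 kcal/mol at M06-2X/6-31G(d), 29.3 kcal/mol at PBE0-D3(BJ)/def2-TZVP and 33.1 kcal/mol at ωB97M-V/def2-TZVP. Now take each level in turn. Set against B3LYP-D3(BJ)/def2-SVP, B3LYP/6-31G(d)//B3LYP-D3(BJ)/def2-SVP raises the barrier, counted from the reactant at its lowest located minimum, by 1.1 kcal/mol, both in electronic energy in the gas phase. Next, set against B3LYP-D3(BJ)/def2-SVP, M06-2X/6-31G(d)//B3LYP-D3(BJ)/def2-SVP raises the barrier, counted from the reactant at its lowest located minimum, by 8.9 kcal/mol, both in electronic energy in the gas phase. Then, set against B3LYP-D3(BJ)/def2-SVP, PBE0-D3(BJ)/def2-TZVP//B3LYP-D3(BJ)/def2-SVP raises the barrier, counted from the reactant at its lowest located minimum, by 4.5 kcal/mol, both in electronic energy in the gas phase.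

Where does the step lead? The step has a 0.5 kcal/mol reaction energy in electronic energy between the minima at the two ends of the path at B3LYP-D3(BJ)/def2-SVP in the gas phase. The path shows an 8.2 kcal/mol reaction energy in electronic energy between the minima at the two ends of the path at ωB97M-V/def2-TZVP//B3LYP-D3(BJ)/def2-SVP in the gas phase. The two sides show an 8.2 kcal/mol reaction energy in electronic energy between the separate, relaxed molecules of the two sides at ωB97M-V/def2-TZVP//B3LYP-D3(BJ)/def2-SVP in the gas phase. The blind forecast of 11.0 kcal/mol for the reaction energy in electronic energy between the separate, relaxed molecules of the two sides at ωB97M-V/def2-TZVP//B3LYP-D3(BJ)/def2-SVP in the gas phase lies 2.8 kcal/mol over the calculated value.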